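At the reactant end of the path, before any bond has started to change, two separate molecules are present: the nitrile imine `Cl[C:1]#[N+:8][N-:3]c1ccccc1` and the alkene `C[Se][CH:9]=[CH2:2]`. The whole step is drawn as `Cl[C:1]#[N+:8][N-:3]c1ccccc1.C[Se][CH:9]=[CH2:2]>>C[Se][C@@H:9]1[C:1](Cl)=[N:8][N:3](c2ccccc2)[CH2:2]1`, and its product is `C[Se][C@@H:9]1[C:1](Cl)=[N:8][N:3](c2ccccc2)[CH2:2]1`. The step drawn here, read from left to right, is a 1,3-dipolar cycloaddition of a nitrile imine to an alkene.

The nitrile imine is a chain of three atoms, C1, N8 and N3. C1, at one end of the chain, carries a chlorine atom and is drawn with a triple bond to N8, which bears the formal positive charge. N3, at the other end, bears the formal negative charge and is attached to a ring carbon of a phenyl group. The alkene has two carbons, C9 and C2, joined by a double bond. C9 carries one hydrogen and a methylseleno group, bound through selenium, and C2 is a methylene end with two hydrogens.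

Two bonds form in this step. C1-C9 joins the chlorine-bearing carbon of the nitrile imine to the selenium-bearing carbon of the alkene, and N3-C2 joins the phenyl-bearing nitrogen to the methylene end. C9-C2 drops to a single bond. C1-N8, drawn triple in the reactant, is drawn double in the product. N8-N3 is drawn as a single bond on both sides of the reaction. Neither formal charge remains in the product as drawn.

The product contains a five-membered ring, which runs from C1 through N8, N3, C2 and C9 and back to C1. Each substituent stays on the atom that bore it in the reactants. C1 keeps its chlorine atom, N3 keeps its phenyl group, and C9 keeps its hydrogen and its methylseleno group, whose methyl stays on selenium. The chlorine and selenium atoms now stand on neighbouring ring carbons, C1 and C9. C2 is a ring methylene bound to N3 and to C9. C9 is the one stereocentre drawn in the product.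

How far a bond has come means the share that it has made of its change in Wiberg bond order between the path's two ends; energies are electronic, at B3LYP-D3(BJ)/def2-SVP, in the gas phase, counted from the complex of the two partners. 7.7 kcal/mol up to the saddle point, -64.6 kcal/mol from end to end of the path. The saddle point in numbers: C1-C9 2.33 Å (bond order 0.23) and N3-C2 2.49 Å (bond order 0.18). At the saddle point the two forming bonds have come 20% of their way on the mean; its class, 292 steps computed alike, has a median of 23%, with eight of ten from 19% to 26%: this step lies at the lower edge of that span, within a point of its end. Cut in two at their median reaction energy, -56.1 kcal/mol, these steps part so: the more downhill half has its saddle points at a median of 22%, the other half at 25%: in this class the bonds have come less far at the saddle points of the more downhill steps; this step is of the more downhill half. Beside two other classes computed alike, from the most downhill on, each with its median reaction energy and the median of how far the bonds have come at its saddle points: this step's class, 292 steps: -56.1 kcal/mol, 23%; a retro-Diels-Alder loss of dinitrogen from a 3,6-dihydropyridazine to a diene, 337 steps: -31.5 kcal/mol, 39%; a retro-hetero-Diels-Alder loss of carbon dioxide from a 3,6-dihydro-2-pyranone to a diene, 494 steps: -0.4 kcal/mol, 53%. Eight of ten or more of the steps of this step's class keep within 4 points of its median; allow for as much on a next step of the class; less far the more downhill that next step is.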